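We begin at the reactant end of the path, with the two structures on the board and the step drawn out in full: `C/[N:1]=[N+:2](\C)[N-:8]C(=O)C(F)(F)F.C1[CH:5]=[CH:3]1>>C[N:1]1[N:2](C)[N:8](C(=O)C(F)(F)F)[C@@H:3]2C[C@H:5]12`. As drawn, from left to right, this step is a 1,3-dipolar cycloaddition of an azimine to an alkene.

Let us take the left partner atom by atom, `C/[N:1]=[N+:2](\C)[N-:8]C(=O)C(F)(F)F`. Three nitrogens stand in a chain, N1, N2 and N8. N1 carries a methyl group and is joined to N2 by a double bond. N2 carries the second methyl group and the formal positive charge. N8 holds the formal negative charge, and it also bears a carbonyl group whose carbon is joined to a trifluoromethyl group. The right partner, `C1[CH:5]=[CH:3]1`, is a three-membered ring of carbons: C5 and C3 are joined by a double bond, and a methylene group is bonded to both of them.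

Now we read the other side of the arrow, `C[N:1]1[C@H:5]2C[C@H:3]2[N:8](C(=O)C(F)(F)F)[N:2]1C`. The product as drawn holds a five-membered ring fused to a three-membered ring. Going across the arrow atom by atom, N1 takes C5 as a new neighbour and N8 takes C3, so two bonds form, N1-C5 and N8-C3. N1-N2 drops to a single bond, and C5-C3 drops to a single bond as well. The methylene group stays bonded to C5 and C3. Neither N2 nor N8 carries a formal charge in the product as drawn.

To put numbers on all this, we fix our terms: the level is B3LYP-D3(BJ)/def2-SVP in the gas phase and the energies are given in electronic energy, unless something else is named; a barrier is counted from the complex of the two partners. Bond orders are Wiberg bond orders in the IAO basis.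

Now we look at the pairs N1 and C5, N8 and C3. At 2% of the stretch of the path in which the bonds change the electronic energy at B3LYP-D3(BJ)/def2-SVP in the gas phase is 1.6 kcal/mol above the complex of the two partners, with N1-C5 at 2.71 Å (bond order 0.06), N8-C3 at 2.67 Å (0.05).

Where does the transition state lie? The transition state comes at 40% of the stretch of the path in which the bonds change. Judged by how far the bond changes have come, the transition state is early. The transition state here is exo.

How high is the transition state? The calculation finds a barrier in electronic energy above the complex of the two partners at B3LYP-D3(BJ)/def2-SVP in the gas phase that comes to 4.6 kcal/mol. Right beside it we set a barrier in electronic energy above the complex of the two partners at ωB97M-V/def2-TZVP//B3LYP-D3(BJ)/def2-SVP in the gas phase that comes to 9.7 kcal/mol. The path runs in one stage.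

Past the transition state we return to N1-C5 and N8-C3. At 76% of the stretch of the path in which the bonds change the electronic energy at B3LYP-D3(BJ)/def2-SVP in the gas phase is 13.2 kcal/mol below the complex of the two partners, with N1-C5 at 1.74 Å (bond order 0.79), N8-C3 at 1.90 Å (0.65). At 76% of that stretch the path is not yet at its end: the energy there lies 40.9 kcal/mol above the minimum at the product end of the path. The step has a -54.1 kcal/mol reaction energy in electronic energy between the minima at the two ends of the path at B3LYP-D3(BJ)/def2-SVP in the gas phase.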